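The structure to examine is `O=[C:3]([CH2:6]Cc1c2cc(Cl)ccc2n(C)c1-c1ccc(cc1)Cl)[N:2]1[CH2:4][CH2:9][N:7]([CH2:8][CH2:1]1)[CH:5]1CCCCC1`. Start at the indole, whose ring nitrogen carries a methyl group, whose adjacent carbon carries a chlorophenyl group, and whose benzo ring carries a chlorine. From the next indole carbon a chain runs through C6 to the carbonyl carbon C3, which is bonded to N2. N2 belongs to the ring traced as C1-C8-N7-C9-C4-N2, and N7 carries a cyclohexyl group through C5. No bond forms or breaks: this is a piperazine ring moving out of its chair. The chair is the one in which C5 on N7 is equatorial. Behind both geometries and energies stands a neural network potential named OrbMol v2.

The forecaster first told the two nitrogens apart, taking N2 as almost flat with its lone pair conjugated into the carbonyl at C3, and N7 as a pyramidal amine holding the cyclohexyl group through C5. Leaving the chair, the forecaster reasoned, demanded eclipsing around the ring, with C1-C8 and C9-C4 paying most of the torsional cost. The flat region at N2 seemed to offer a slightly cheaper way up than cyclohexane has, with the amide twisting only a little and staying conjugated. The forecaster pictured the ring puckering at the N7 end while C5 stayed pseudo-equatorial, clear of a flagpole contact, and noted that inversion at N7 could also relieve any such contact. The side chain at C6 and the indole lay far beyond the carbonyl and were treated as spectators, with at most small dispersion changes. The forecaster therefore placed the barrier a little under that of cyclohexane, and the twist-boat product some way above the chair, with gauche and eclipsing strain left over and the cyclohexyl arrangement slightly compromised.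

The two minima are a chair and a boat-like form. Gas-phase electronic energy is meant, measured from the first minimum. The calculation returns a climb of 8.3 kcal/mol to the saddle point. The path was traced from a single starting conformer. On the barrier the forecaster offered 9.5 kcal/mol, which is 1.2 kcal/mol too high. Counted from the start, the final form is 6.1 kcal/mol higher. The boat-like form faces a return barrier of 2.2 kcal/mol. For end minus start the guess was 5.2 kcal/mol, 0.9 kcal/mol too low. The ring's puckering amplitude reads 0.62 Å in the transition state, against 0.57 Å in the chair and 0.71 Å in the boat-like form. The potential imitates ωB97M-V in def2-TZVPD. The angle sum at N7 is about 335° in the chair, 334° in the transition structure and about 340° in the boat-like form. At the saddle point the twist about C3-N2 (zero when flat) comes to about 5°. The opposite chair lies beyond this step and was left out.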